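How high is the barrier for this step? The answer starts with the drawing: `[Rh+2:5]<-1<-2<-3<-4([O:2]C(=[O:3])C)(<-[n:7]5c(cncc5[NH:6][C@@H](c5ccccc5)CO)-c5[cH:4]c6CC(Nc6cc5)=O)<-[c-]5(C)[c]1([c]2([c]4(C)[c]35C)C)C>>[Rh+2:5]<-1<-2<-3<-45(<-[n:7]6c(cncc6-c6ccc7NC(=O)Cc7[c:4]56)[NH:6][C@H](CO)c5ccccc5)(<-[O:2]=C(C)[OH:3])<-[c]5([c-]1(C)[c]2([c]3(C)[c]45C)C)C`. Behind the energies and coordinates stands the neural network potential OrbMol v2. In the starting complex Rh5 holds pentamethylcyclopentadienyl and acetate. O2 is the acetate oxygen on the metal, and O3, its carbonyl partner, hangs outward. The third atom on the metal is N7, which sits in a six-membered ring with a second nitrogen across from it. One carbon beside N7 carries a benzene ring fused to a five-membered lactam. C4 lies on that benzene ring with H4 attached, between the carbon tied to the six-membered ring and the fusion carbon that carries the lactam methylene. The other carbon beside N7 carries an amine, whose nitrogen holds H6 and a stereogenic carbon with a phenyl ring and a hydroxymethyl group. In the drawing Rh5-C4 and H4-O3 form while C4-H4 breaks. As drawn, the step is a metalation of an aromatic carbon by rhodium, with the proton passed to a bound carboxylate. Afterwards Rh5, N7 and C4 belong to one five-membered ring, and the acetic acid formed stays on the metal through O2. The whole is a singly charged cation, computed without a counterion.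

The drawing leaves some questions open. Does the metal reach C4 before H4 departs, or do the two events run together? Rh5-C4 is 2.68 Å before the step, 2.21 Å at the saddle and 2.04 Å after the step. C4-H4 is 1.09 Å before the step and 1.35 Å at the saddle. At the saddle point H4-O3 is 1.31 Å, after the step 0.99 Å. What path does the travelling hydrogen take? The angle C4-H4-O3 is 165° at the saddle. How do the other atoms on the metal respond? Before the step Rh5-O2 is 2.07 Å, at the saddle point 2.11 Å, after the step 2.18 Å. Rh5-N7 goes from 2.13 Å through 2.10 Å at the saddle point to 2.10 Å. What angles does the new ring hold? The angle N7-Rh5-C4 is 76° in the transition structure and 78° after the step. At the transition state the angle O2-Rh5-C4 comes to 101°. Does H6 stay in touch with O2 through the step? At the saddle point H6···O2 stands at 2.0 Å; it is 1.9 Å before the step and 2.3 Å after the step.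

Now back to your question. OrbMol v2 approximates ωB97M-V/def2-TZVPD; a small network taught at that level on similar steps corrected its electronic energies. The barrier counts from the form with one free carboxylate arm, not from the chelate. Counting starts at the first minimum, in gas-phase electronic energy. On that scale the step passes over a saddle point 11.7 kcal/mol above the start. The barrier belongs to one initial conformer. The end lies 1.6 kcal/mol below the start. The end then faces a return barrier of 13.3 kcal/mol. Zero-point energy is missing from the electronic energies, while a hydrogen moves in this step.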